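`Fc1ccc([C@@H:2]2[CH2:7][CH:8]=[N:4]2)cc1>>Fc1ccc(/[CH:2]=[N:4]/[CH:8]=[CH2:7])cc1` and `CCC[C@@H:2]1[CH2:7][CH:8]=[N:4]1>>CCC/[CH:2]=[N:4]/[CH:8]=[CH2:7]`

The two reactions drawn here belong to one class: read from left to right, each is a four-electron ring opening of a 1-azetine.

Same in both: a four-membered ring of C2, C7, C8 and N4. The ring's one double bond joins C8 and N4, C7 is a methylene, and C2 is a stereocentre holding one hydrogen and the varied group. The bond changes are also shared. C7-C2 breaks, and that opens the ring; no bond forms between atoms that were unbonded at the start. As drawn, N4-C2 rises to a double bond, C7-C8 rises to a double bond, and C8-N4 drops to a single bond. The four atoms end up as an open chain running C2, N4, C8, C7.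

One group is changed, the one on C2. The 4-fluorophenyl member has a benzene ring there, with fluorine para to the attachment point; the propyl member has a straight three-carbon chain. Either way, the group sits directly on a reacting atom, the one that loses its bond to C7.

The products are `[CH2:7]=[CH:8]/[N:4]=[CH:2]/c1ccc(F)cc1` for the 4-fluorophenyl member and `[CH2:7]=[CH:8]/[N:4]=[CH:2]/CCC` for the propyl member. Each is an open-chain imine with a vinyl group on N4 and the varied group on C2, drawn trans across the carbon-nitrogen double bond.

The level and the medium stay the same throughout: B3LYP-D3(BJ)/def2-SVP, in the gas phase; two barriers that lie 1.0 kcal/mol or less apart count as too close to call; the two barriers have one kind of zero: the reactant at its lowest located minimum; no structure is optimised anew for the other kind of energy: geometries and harmonic frequencies are those of B3LYP-D3(BJ)/def2-SVP; for the free energies every molecule counts as an ideal gas at 1 atm and 298.15 K.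

In electronic energy the calculation gives 25.5 kcal/mol for the 4-fluorophenyl member and 31.6 kcal/mol for the propyl member; between the two lies a gap of 6.1 kcal/mol, the 4-fluorophenyl member being the lower.

The 4-fluorophenyl member comes to a barrier of 24.5 kcal/mol in free energy, the propyl member to one of 29.2 kcal/mol; the 4-fluorophenyl member's is the lower by 4.7 kcal/mol.

The change from electronic energy to free energy moves the 4-fluorophenyl member's barrier by -1.0 kcal/mol and the propyl member's by -2.4 kcal/mol: the gap (the propyl member's barrier less the 4-fluorophenyl member's) goes from +6.1 kcal/mol to +4.7 kcal/mol and so moves by 1.4 kcal/mol.

Across 399 counted pairs of 336 reactions in this class, the sizes of the moves have these medians: 1.6 kcal/mol for a barrier, 0.3 kcal/mol for a gap; for eight of ten gaps the move is 0.7 kcal/mol or less; where the gap is called in electronic energy, in 266 pairs, the order holds in free energy in 251, turns in none and is too close to call in 15; the count holds this pair too.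

With a further pair of the class in view, take the gap in electronic energy as the estimate of the gap in free energy, usually to within 0.7 kcal/mol; a single barrier is another matter: its median move, 1.6 kcal/mol, is at least twice the gap's, 0.3 kcal/mol; these numbers are on the change of the kind of energy alone, not on how true the harmonic treatment is.

Here the gap moves by 1.4 kcal/mol and so lies beyond the 0.7 kcal/mol that eight of ten keep; the pair's order holds: the 4-fluorophenyl member has the lower barrier in electronic energy and in free energy.

How often such an estimate holds was counted on some computed cases of the class; for further cases it may hold less often.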